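`C=[C:2](O/[CH:1]=[CH:9]\C)[O:4]N`

Four reacting atoms, C1, C2, O4 and C9, make up the ring at the saddle point in which the bonds change, and the reaction as drawn is `C=[C:2](O/[CH:1]=[CH:9]\C)[O:4]N>>C=[C:2]1O[CH:1]1[CH:9](C)[O:4]N`. The bonds that change in this step: a carbon-carbon bond forms, a carbon-oxygen bond forms, a carbon-oxygen bond breaks and a carbon-carbon double bond becomes a single bond; the members of its class, steps that start from one molecule, drawn from a public data set and recomputed here, share this pattern. Membership goes by the changing bonds and by which of them share an atom, not by what else the molecule bears; the largest member has 10 non-hydrogen atoms. The reactant is a single open-chain molecule with two carbon-carbon double bonds. C2 carries three substituents: a methylene end joined by one of those double bonds, the oxygen that bridges to C1, and O4, which bears an amino group. The other double bond joins C1 to C9. C1 bears one hydrogen and the bridging oxygen; C9 bears one hydrogen and a methyl group, and as drawn the bridging oxygen and the methyl group stand on the same side of that double bond. In the step, C2-C1 forms, C9-O4 forms, C2-O4 breaks and C1-C9 drops to a single bond. New in the product is a three-membered ring of C1, C2 and the bridging oxygen. C1 now bears C9 outside that ring, and C9 bears O4 with its amino group beside the methyl group and the hydrogen. Measured from the minimum at the reactant end of the path, the two barriers share one level, B3LYP-D3(BJ)/def2-SVP in the gas phase, which also gave geometries and harmonic frequencies; in this class one molecule passes through the saddle point. At absolute zero the vibrations still hold energy, the zero-point energy; its change up to the saddle point corrects the electronic barrier. A correction of -2.7 kcal/mol leads from this step's barrier of 82.2 kcal/mol in electronic energy to 79.5 kcal/mol with zero-point energy. Four in five of 120 counted steps of the class show a correction from -3.4 kcal/mol to -1.7 kcal/mol, median -2.5 kcal/mol; this step's correction lies inside that range. The rule to carry over: electronic barrier less 2.5 kcal/mol gives the barrier with zero-point energy, within 0.9 kcal/mol for at least four in five counted steps. Tried on this step: 82.2 kcal/mol with 2.5 kcal/mol taken off comes to 79.7 kcal/mol; the calculation gives 79.5 kcal/mol: 0.2 kcal/mol off, inside the margin.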